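The frontier orbitals of the two molecules in `Cl[C:6]#[N+:2][O-:4].FC(F)[C:9](C1CC1)=[O:3]>>FC(F)[C@@:9]1(C2CC2)[O:4][N:2]=[C:6](Cl)[O:3]1` are the place to begin. Partner A is `[O-:4][N+:2]#[C:6]Cl`, which bears N2, O4 and C6, and partner B is `[O:3]=[C:9](C(F)F)C1CC1`, which bears O3 and C9. The calculation places the HOMO of partner A at -7.2 eV at B3LYP-D3(BJ)/def2-SVP and the LUMO of partner A at -0.5 eV at B3LYP-D3(BJ)/def2-SVP. Beside them stand the HOMO of partner B at -7.4 eV at B3LYP-D3(BJ)/def2-SVP and the LUMO of partner B at -1.4 eV at B3LYP-D3(BJ)/def2-SVP. Which orbital pair lies closer in energy? The gap from the HOMO of partner B to the LUMO of partner A at B3LYP-D3(BJ)/def2-SVP, 6.9 eV, is larger than the gap from the HOMO of partner A to the LUMO of partner B at B3LYP-D3(BJ)/def2-SVP, 5.8 eV.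

What has to change in the structures? The step drawn here, read from left to right, is a 1,3-dipolar cycloaddition of a nitrile oxide to a carbonyl group. C6, which carries the chlorine, must bond to O3, and O4 must bond to C9, which carries the difluoromethyl and cyclopropyl groups. Two bonds form, C6-O3 and O4-C9, so a ring of C9, O4, N2, C6 and O3 closes. The triple bond C6-N2 is drawn double in the product, and O3-C9 drops to a single bond.

What does the saddle point look like? There the five reacting atoms form a ring. The optimised structure has C6-O3 at 1.99 Å and O4-C9 at 2.15 Å at the transition state.

The charges are IAO charges and the bond orders are of Wiberg's kind, in the IAO basis, at B3LYP-D3(BJ)/def2-SVP. On that footing, how far has each new bond come? The two stand at C6-O3 with a bond order of 0.28 at the transition state and O4-C9 with a bond order of 0.26. The bonds already drawn in the partners stand at C6-N2 with a bond order of 2.08, O3-C9 with a bond order of 1.53 and O4-N2 with a bond order of 1.32. Which new bond has come further? At the transition state, O4-C9 and C6-O3 are about equally far along, with a synchronicity of 1.00 at the transition state. Where on the path does this point lie? On average the two forming bonds stand at 27% of their change in bond order at the transition state, and the transition state is early. The path has a single stage.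

Which way does charge move on the way there? Partner A has given up 0.05 e of charge at the transition state, and partner B has taken up 0.05 e of charge at the transition state.

What does it cost to bend each partner into shape? The level is ωB97M-V/def2-TZVP//B3LYP-D3(BJ)/def2-SVP in the gas phase, the energies are given in electronic energy and a barrier is counted from the complex of the two partners, unless something else is named. Partner A takes 20.1 kcal/mol of electronic energy to distort partner A into its transition-state shape at B3LYP-D3(BJ)/def2-SVP in the gas phase. Partner B needs 5.4 kcal/mol of electronic energy to distort partner B into its transition-state shape at B3LYP-D3(BJ)/def2-SVP in the gas phase. Against these costs stands an electronic interaction energy of -18.9 kcal/mol between the two distorted partners at the transition state at B3LYP-D3(BJ)/def2-SVP in the gas phase.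

How high is the climb? The step has a 14.1 kcal/mol barrier above the complex of the two partners, in electronic energy at ωB97M-V/def2-TZVP//B3LYP-D3(BJ)/def2-SVP in the gas phase.

And where does the step end? The path closes with a reaction energy of -40.5 kcal/mol between the minima at the two ends of the path, in electronic energy at ωB97M-V/def2-TZVP//B3LYP-D3(BJ)/def2-SVP in the gas phase.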